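Which way round does the alkene add to this dipole, and how high is the barrier on each path?

Let us begin with the two molecules as drawn. The dipole is `c1ccc([N-:9][N+:5]#[CH:6])cc1`. Its carbon end, C6, carries a single hydrogen, its nitrogen end, N9, carries a phenyl ring, and N5 stands between them. The alkene is `CC[C:1](C)=[CH2:8]`. Its internal carbon C1 bears a methyl group and an ethyl group, and C8 is a plain methylene end. So the two ends of the dipole differ, the two ends of the alkene differ, and there are two ways to join them.

One way joins C6 to C1 and N9 to C8, and this is the substituted carbon at carbon path: `c1ccc([N-:9][N+:5]#[CH:6])cc1.CC[C:1](C)=[CH2:8]>>CC[C@:1]1(C)[CH:6]=[N:5][N:9](c2ccccc2)[CH2:8]1`. The other way joins C6 to C8 and N9 to C1, and this is the substituted carbon at nitrogen path: `c1ccc([N-:9][N+:5]#[CH:6])cc1.CC[C:1](C)=[CH2:8]>>CC[C@@:1]1(C)[N:9](c2ccccc2)[N:5]=[CH:6][CH2:8]1`. The products are `CC[C@:1]1(C)[CH:6]=[N:5][N:9](c2ccccc2)[CH2:8]1` on one path and `CC[C@:1]1(C)[CH2:8][CH:6]=[N:5][N:9]1c1ccccc1` on the other, each a five-membered ring holding both nitrogens. Two bonds form on each path. On both, C1-C8 drops to a single bond. C6-N5, drawn triple in the dipole, stands double in the ring.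

What can be said from the structures alone? Here is the reasoning of a blind forecaster. The forecaster reasoned that the alkyl groups would make the alkene electron-rich. It expected that the occupied orbital of the alkene would meet the empty orbital of the dipole. It reasoned that the occupied orbital would be polarized toward C8. It thought that the empty orbital would have its largest lobe on C6. Matching these large lobes would pair C6 with C8. The forecaster argued that the rival path would bring the two alkyl groups of C1 close to C6 and would also mismatch the orbitals. The forecaster judged that both effects would point the same way. It expected that the substituted carbon at nitrogen path would have the lower barrier. It guessed a size for the gap between the paths as well.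

What follows is electronic energy at ωB97M-V/def2-TZVP on geometries from B3LYP-D3(BJ)/def2-SVP in the gas phase, with each barrier counted from the separated molecules, wherever nothing else is named. On the order of the two barriers, the blind forecast that the substituted carbon at nitrogen path would have the lower barrier holds: the barrier in electronic energy above the separated molecules at ωB97M-V/def2-TZVP//B3LYP-D3(BJ)/def2-SVP in the gas phase on the substituted carbon at carbon path, 10.2 kcal/mol, is higher than that on the substituted carbon at nitrogen path, 6.8 kcal/mol. As for the size of the gap, the blind forecast of 3.0 kcal/mol for the gap by which the substituted carbon at nitrogen path would lie below the other, both barriers taken in electronic energy above the separated molecules at ωB97M-V/def2-TZVP//B3LYP-D3(BJ)/def2-SVP in the gas phase, came out 0.4 kcal/mol too small, which counts as a hit.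

Now follow each path to its saddle point. At the transition state of each path the reacting atoms form a ring of five atoms. For how far the bonds have come, the bond orders are of Wiberg's kind, in the IAO basis, at B3LYP-D3(BJ)/def2-SVP. Take the substituted carbon at carbon path, where the optimised structure has C6-C1 at 2.29 Å and N9-C8 at 2.45 Å at the transition state of the substituted carbon at carbon path. C6-C1 has covered 26% of the way to its product bond order, and N9-C8 has covered 20% of the way to its product bond order. Turn then to the substituted carbon at nitrogen path, where the saddle point shows C6-C8 at 2.30 Å and N9-C1 at 2.61 Å at the transition state of the substituted carbon at nitrogen path. C6-C8 has covered 25% of the way to its product bond order, and N9-C1 has covered 15% of the way to its product bond order.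

Where do these saddle points stand between reactants and products? The transition state is early in both paths.

Now set the two paths side by side. The substituted carbon at nitrogen path is favoured over the substituted carbon at carbon path, of the paths computed. In the calculation, the barrier in electronic energy above the separated molecules at ωB97M-V/def2-TZVP//B3LYP-D3(BJ)/def2-SVP in the gas phase of the substituted carbon at nitrogen path lies 3.4 kcal/mol below that of the substituted carbon at carbon path.

What about the two rings at the end of the paths? The reaction energy in electronic energy between the separate, relaxed molecules of the two sides at ωB97M-V/def2-TZVP//B3LYP-D3(BJ)/def2-SVP in the gas phase on the substituted carbon at carbon path, -67.5 kcal/mol, and that on the substituted carbon at nitrogen path, -67.1 kcal/mol, are about the same. Finally, the barrier in electronic energy above the separated molecules at B3LYP-D3(BJ)/def2-SVP in the gas phase on the substituted carbon at nitrogen path, 2.4 kcal/mol, is lower than that on the substituted carbon at carbon path, 6.4 kcal/mol.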